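What is the barrier of the step `c12cc[nH]cc-1cc(n2)-c1cccc(-c2cccc(c2)CNC(Nc2cscc2)=O)[c:8]1[O-:1].[CH3:7][Br:9]>>[nH]1cc2-c(nc(c2)-c2[c:8](c(ccc2)-c2cc(ccc2)CNC(=O)Nc2ccsc2)[O:1][CH3:7])cc1.[Br-:9]`, and which number does that word stand for? O1-C7 forms and C7-Br9 breaks. In the reactants O1 is bonded to the ring carbon C8 and bears the formal negative charge, while C7 is the methyl carbon of the bromomethane, bonded to Br9. In the products C7 is bonded to O1, and the formal negative charge stands on Br9, now a bromide ion. The rest of the substrate carries no reacting atom. What happens here is an SN2 attack on an alkyl halide by an aryloxide. One saddle point stands between these two sides, and several numbers can be quoted for it. How high does it lie in electronic energy? What becomes of that height in free energy? From where is it counted, and how far apart do the zeros lie?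

Throughout, gas-phase electronic energy is meant, measured from the separated molecules, except where stated. OrbMol v2 (a neural network potential) yielded the energies and geometries. The calculation puts the step at a barrier of 2.6 kcal/mol, in electronic energy, above the separated molecules. One starting conformer lies behind the barrier.

In the treatment of low modes after Grimme, each vibration's entropy lies between that of a harmonic oscillator and that of a free rotor, closer to the rotor the softer the vibration, while zero-point energy and enthalpy stay harmonic. Turning to free energy, this step has a barrier of 13.0 kcal/mol, in free energy (Grimme's treatment of low modes, 1 atm and 298 K), above the separate molecules. In free energy, the barrier counted from the separate molecules stands 10.4 kcal/mol above its value in electronic energy.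

Now the zero of the count. The same saddle point also has a barrier of 8.6 kcal/mol, in electronic energy, above the partners' complex. Counting from the two partners' complex instead of the separate molecules puts 6.0 kcal/mol on the electronic barrier. In free energy the same saddle point has a barrier of 10.1 kcal/mol, in free energy, above the partners' complex. The potential imitates ωB97M-V/def2-TZVPD.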